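The ring in which the bonds change is the four-membered carbon ring of the reactant: `[H]/N=[C:3]1\[CH2:7]/[C:8](=N/C)[CH:1]1C>>C[CH:1]=[C:3]=N.CN=[C:8]=[CH2:7]`. The bonds that change in this step: two carbon-carbon bonds break and two carbon-carbon single bonds become double bonds; the members of its class, steps that start from one molecule, drawn from two public data sets and recomputed here, share this pattern. For the class it counts which bonds change and which of them share an atom, nothing else in the molecule; no member has more than 10 non-hydrogen atoms. The starting molecule, `[H]/N=[C:3]1\[CH2:7]/[C:8](=N/C)[CH:1]1C`, is a cyclobutane with two imine groups on it. The two imine carbons, C3 and C8, are linked through C7 on one side of the ring and through C1 on the other. C3 carries a nitrogen with a hydrogen on it, and C8 carries a nitrogen with a methyl group on it. C7 is a methylene carbon with two hydrogens. C1 bears one hydrogen and a methyl group. Of the four ring bonds, C7-C3 breaks and C8-C1 breaks, and these two share no atom. C7-C8 rises to a double bond, and C1-C3 rises to a double bond. One molecule becomes two, each an open chain. In `C[CH:1]=[C:3]=N`, C3 now has double bonds to C1 and to its nitrogen, and C1 bears its methyl group and its hydrogen. In `[CH2:7]=[C:8]=NC`, C8 now has double bonds to C7 and to its nitrogen, and C7 is a methylene end. The two barriers are taken from the minimum at the reactant end of the path; one level serves throughout, B3LYP-D3(BJ)/def2-SVP in the gas phase, for geometries and harmonic frequencies too; in this class one molecule passes through the saddle point. The zero-point energy is the vibrational energy left at absolute zero; the saddle point's share less the starting point's is added to the electronic barrier. A correction of -3.7 kcal/mol leads from this step's barrier of 62.5 kcal/mol in electronic energy to 58.8 kcal/mol with zero-point energy. The class is counted over 63 steps: their median correction is -3.1 kcal/mol, and four in five of them fall between -4.4 kcal/mol and -2.0 kcal/mol; the step told here lies inside that range. With only the electronic barrier of a further step in hand: take off 3.1 kcal/mol, keep 1.3 kcal/mol as margin; at least four of five counted steps lay inside. The rule's answer for this step is 59.4 kcal/mol, the calculated barrier 58.8 kcal/mol; they part by 0.6 kcal/mol: inside the margin. This step's electronic barrier is better taken from ωB97M-V/def2-TZVP, which on the same geometries gives 70.8 kcal/mol.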